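What can be read off the drawing before any number is asked for? The reactant `[H]/N=N/C(=C)[NH:9][CH:6]=O` carries a formamide unit. N9 bears the hydrogen H9 and is joined to the formyl carbon C6. C6 in turn bears H6 and a carbonyl oxygen. The other substituent on N9 is a vinyl carbon, which carries a terminal methylene group and a diazene arm. The products are dihydrogen, `[H][H]`, and the isocyanate `[H]/N=N/C(=C)[N:9]=[C:6]=O`. So N9-H9 breaks, C6-H6 breaks and H9-H6 forms, while N9-C6 rises to a double bond. At the transition state the reacting atoms form a ring of four atoms.

What would somebody expect who had only these drawings? The forecaster reasoned that two strong bonds to hydrogen have to be given up in a small ring, and it reasoned that neither hydrogen is a good leaving group. The vinyl diazene substituent was thought to lie away from the reacting ring, so it should not ease the step. On the position, the forecaster argued that the saddle point should already contain an almost finished hydrogen molecule and should therefore come late. The forecaster pictured H6 as the hydridic hydrogen that reaches toward the protic H9, so C6-H6 was expected to stretch ahead of the other changing bonds. The forecaster expected one stage through one saddle point, with no hidden intermediate behind it.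

Two conventions have to be fixed before any number means anything. On the energies, energies are given in electronic energy at B3LYP-D3(BJ)/def2-SVP in the gas phase, unless something else is named, and a barrier is counted from the minimum at the reactant end of the path. On the bonds, bond orders are Wiberg bond orders in the IAO basis and charges are IAO charges.

Where do the two hydrogens stand on the way up, and what has been paid there? In the calculation, 21% into the stretch of the path in which the bonds change, the electronic energy at B3LYP-D3(BJ)/def2-SVP in the gas phase stands at 69.8 kcal/mol above the minimum at the reactant end of the path; H9-H6 is 1.24 Å long (bond order 0.09), C6-H6 is 1.36 Å long (0.66), N9-H9 is 1.19 Å long (0.65).

How high is the top? The path crosses an 84.9 kcal/mol barrier in electronic energy above the minimum at the reactant end of the path at B3LYP-D3(BJ)/def2-SVP in the gas phase. A second functional on the same geometry yields an 86.2 kcal/mol barrier in electronic energy above the minimum at the reactant end of the path at ωB97M-V/def2-TZVP//B3LYP-D3(BJ)/def2-SVP in the gas phase. Regarding the height, the blind forecast of 80.0 kcal/mol for the barrier in electronic energy above the minimum at the reactant end of the path at B3LYP-D3(BJ)/def2-SVP in the gas phase came out 4.9 kcal/mol too low.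

Where on the path does that top lie? The answer from the bond changes is that the transition state comes at 41% of the stretch of the path in which the bonds change. The blind forecast that the transition state would be late does not hold: judged by how far the bond changes have come, the transition state is central.

Which of the changing bonds goes when? For the two bonds that are given up, along the path N9-H9 and C6-H6 change together. The new bond between the hydrogens has its own mark: H9-H6 reaches half of its change at 50% of the stretch of the path in which the bonds change. Concerning the sequence, the blind forecast that C6-H6 would change before H9-H6 along the path has the numbers leaning for it: the bond orders put C6-H6 ahead, though the lead is not wide enough on every measure for a firm call.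

Does anything interrupt the way from reactant to products? As to the shape of the path, the forecast that the path would run in one stage holds: the path runs in one stage.

What remains to look at is the product side, where the hydrogen molecule leaves C6 and N9. There, 91% into the stretch of the path in which the bonds change, the electronic energy at B3LYP-D3(BJ)/def2-SVP in the gas phase stands at 55.5 kcal/mol above the minimum at the reactant end of the path; H9-H6 is 0.77 Å long (bond order 0.86), C6-H6 is 1.93 Å long (0.04), N9-H9 is 1.87 Å long (0.02).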